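Student: In `C[C:6](C)([C:8]#[CH:4])[O:1][S@@:7](=O)C(F)(F)F>>C[C:6](C)=[C:8]=[CH:4][S@:7](=O)(C(F)(F)F)=[O:1]`, which bonds change, and how does the path run from one side to the other?

Tutor: One bond has to form and one has to break: C4-S7 forms and C6-O1 breaks. Start with what each atom carries on the left. C6 bears two methyl groups, O1 and the alkyne carbon C8. C8 is triply bonded to C4, the terminal carbon with its hydrogen. O1 links C6 to S7, and S7 carries a further oxygen, drawn double, and the trifluoromethyl group. On the right, S7 is bonded to C4 and to the trifluoromethyl group, and it carries O1 and the other oxygen, each drawn double. C6, C8 and C4 now form a chain joined by two double bonds, and the two methyl groups stay on C6. On the left, S7 has O1 as its link to the carbon skeleton; on the right that link is C4, and O1 has no bond to carbon. Other bonds are touched as well: C8-C6 rises to a double bond, O1-S7 rises to a double bond, and C4-C8 is drawn triple on the left and double on the right.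

The step drawn here, read from left to right, is a [2,3] rearrangement of a propargyl sulfinate to an allenyl sulfone.

The reacting atoms are C4, C8, C6, O1 and S7, and at the transition state they form a ring of five atoms. The path runs in one stage. Unless the sentence names something else, read every energy as electronic energy at B3LYP-D3(BJ)/def2-SVP in the gas phase and every barrier as measured from the minimum at the reactant end of the path. By bond order is meant the Wiberg bond order in the IAO basis.

Now keep your eye on C4-S7, the bond that forms, and C6-O1, the bond that breaks. The point at 24% of the stretch of the path in which the bonds change has an electronic energy at B3LYP-D3(BJ)/def2-SVP in the gas phase of 26.6 kcal/mol above the minimum at the reactant end of the path, with 2.58 Å for C4-S7 (bond order 0.11), 1.85 Å for C6-O1 (0.55).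

How high is the barrier at the top of the climb? The calculation arrives at a barrier that comes to 29.1 kcal/mol above the minimum at the reactant end of the path, in electronic energy at B3LYP-D3(BJ)/def2-SVP in the gas phase. Beside it stands a barrier that comes to 30.4 kcal/mol above the minimum at the reactant end of the path, in electronic energy at ωB97M-V/def2-TZVP//B3LYP-D3(BJ)/def2-SVP in the gas phase.

Where does the transition state lie? The transition state comes at 40% of the stretch of the path in which the bonds change. Judged by how far the bond changes have come at the transition state, 46% on average (under 40% early, over 60% late), the transition state is central; the per cent of the stretch says where it lies on the way, which is another measure.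

Do the two bonds change together, or one after the other? Along the path C4-S7 lags behind C6-O1. C6-O1 is half changed at 31% of the stretch of the path in which the bonds change, and C4-S7 is half changed at 58% of that stretch.

Back to the same two bonds, C4-S7 and C6-O1, for one further look along the path. The point at 51% of the stretch of the path in which the bonds change has an electronic energy at B3LYP-D3(BJ)/def2-SVP in the gas phase of 28.3 kcal/mol above the minimum at the reactant end of the path, with 2.36 Å for C4-S7 (bond order 0.31), 2.16 Å for C6-O1 (0.22). From the point at 51% of that stretch the energy has 30.1 kcal/mol yet to fall to the minimum at the product end of the path. The step comes with a reaction energy of -1.8 kcal/mol between the minima at the two ends of the path, in electronic energy at B3LYP-D3(BJ)/def2-SVP in the gas phase. A basis as small as def2-SVP describes oxidised sulfur poorly. B3LYP-D3(BJ)/def2-SVP puts this step's reaction energy too high: on the same geometries ωB97M-V/def2-TZVP gives -12.1 kcal/mol.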